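Notes to self: start from the groups on the reacting atoms in `CS/[CH:6]=[CH:5]/[CH:2]=[CH2:9].O=C/[CH:7]=[CH:1]/C(F)(F)F>>CS[C@@H:6]1[CH:5]=[CH:2][CH2:9][C@@H:1](C(F)(F)F)[C@@H:7]1C=O`. The step drawn here, read from left to right, is a Diels-Alder reaction.

The left side has two molecules. The diene is an open chain of four carbons, C6, C5, C2 and C9, with double bonds C5-C6 and C9-C2 joined through the single bond C2-C5. A methylthio group hangs on C6 through its sulfur, and C9 is a methylene end with no substituent. The dienophile has the double bond C1-C7, with a formyl group on C7 and a trifluoromethyl group on C1, and each of these two carbons also keeps one hydrogen.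

The right side is one molecule, built on a ring of six carbons. C9-C1 is a new bond, C6-C7 is a new bond, and these two close the ring. C5-C6 drops to a single bond, C9-C2 drops to a single bond and C1-C7 drops to a single bond, while C2-C5 rises to a double bond. In the ring, C6, C7 and C1 stand in a row, bearing the methylthio, formyl and trifluoromethyl groups in that sequence, and the drawing gives each of these three carbons a defined configuration.

A reaction energy is the difference between the separate, relaxed molecules of the two sides; the comparison is of electronic energies in the gas phase; the geometries come from B3LYP-D3(BJ)/def2-SVP and stay the same at both levels. At B3LYP/def2-SVP this step's reaction energy is -33.6 kcal/mol; at B3LYP-D3(BJ)/def2-SVP it is -45.5 kcal/mol; the shift is -11.9 kcal/mol. Over 4,069 counted steps of this class, the median shift is -9.3 kcal/mol, with eight of ten between -11.3 kcal/mol and -7.7 kcal/mol; among those counted, this step lies under that span. On a further step of the class, take 9.3 kcal/mol off its reaction energy at B3LYP/def2-SVP to estimate the one at B3LYP-D3(BJ)/def2-SVP; the margin is 2.0 kcal/mol, as far as that span reaches from the median; it is the shift's spread that the margin measures: how near either level comes to the true value is another matter. For this step the rule yields -33.6 kcal/mol less 9.3 kcal/mol, that is -42.9 kcal/mol; at B3LYP-D3(BJ)/def2-SVP the calculation gives -45.5 kcal/mol; the difference, 2.6 kcal/mol, is outside the margin.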